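`O=[C:3]1[CH:9]=[CH:6][C@@:4]1(F)c1ccco1`

Fluorine and a furan ring both sit on C4, and the carbonyl carbon C3 stands right next to it in the ring: `O=[C:3]1[CH:9]=[CH:6][C@@:4]1(F)c1ccco1>>O=[C:3]=[CH:9]/[CH:6]=[C:4](\F)c1ccco1`. As drawn, from left to right, this step is an electrocyclic ring opening of a cyclobutenone to a vinylketene. The molecule on the left is a four-membered ring with a ketone and one ring double bond. Its other two ring carbons, C9 and C6, each carry one hydrogen. C4 bears four different groups and is a stereocentre as drawn. The molecule on the right has the same atoms, and its four former ring carbons now form an open chain. C3 and C4, neighbours in the ring, stand at opposite ends of that chain, with C9 and C6 between them. The one link that is gone is C3-C4, between the carbonyl carbon and the carbon bearing the fluorine. The two new double bonds lie on either side of the middle of the chain: C3-C9 rises to a double bond, and C6-C4 rises to a double bond. Between them, C9-C6 drops to a single bond. C3 now has double bonds to both the oxygen and C9, which makes it the central carbon of the ketene end. At the other end, C4 is a doubly bonded carbon, and its stereocentre is gone. The drawing fixes the geometry of the C6-C4 double bond: the fluorine stands on the same side as C9, and the furan ring on the opposite side. In this class one molecule becomes another; the geometries, the harmonic frequencies and the energies all come from one level, B3LYP-D3(BJ)/def2-SVP in the gas phase; a reaction energy here is the product side's energy less the reactant side's, taken between the minima at the two ends of the path. In electronic energy the reaction energy is -14.9 kcal/mol, with zero-point energy -15.4 kcal/mol: this step's correction comes to -0.5 kcal/mol. Zero-point energy is what vibrations hold even at absolute zero; no molecule is gained or lost here, so the correction reflects stiffer or softer vibrations, not more or fewer of them. Over all 550 computed steps in which one molecule becomes another, whatever their class, none larger than 23 non-hydrogen atoms, the median of the corrections is +0.3 kcal/mol and four in five fall between -1.0 kcal/mol and +2.1 kcal/mol; a step of an unknown class can go by its electronic reaction energy alone, give or take 1.8 kcal/mol. For the 127 steps counted in this class alone the correction has a median of -0.9 kcal/mol and spans -1.3 kcal/mol to -0.5 kcal/mol in four cases of five; the step told here stands at the upper end of that range. With the class known, take 0.9 kcal/mol off a further step's electronic reaction energy to get the one with zero-point energy, with a margin of 0.4 kcal/mol, that range's farthest reach from its median; neither margin says how accurate a reaction energy is at this level: each measures the spread of the correction. This step by the coarser rule: -14.9 kcal/mol unchanged, against -15.4 kcal/mol from the calculation, a gap of 0.5 kcal/mol, inside that rule's margin of 1.8 kcal/mol. The class's rule on this step: -14.9 kcal/mol less 0.9 kcal/mol gives -15.8 kcal/mol, 0.4 kcal/mol from the computed -15.4 kcal/mol, inside the class's margin of 0.4 kcal/mol; of the two the class's rule lands nearer.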